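In `CC(C)(C)[C@H:9]1[CH:7]=[C:6](C)[O:3]1>>CC(C)(C)/[CH:9]=[CH:7]\[C:6](C)=[O:3]`, O3-C9 breaks, O3-C6 rises to a double bond, C7-C9 rises to a double bond, and C6-C7 drops to a single bond. As drawn, from left to right, this step is a four-electron ring opening of a 2H-oxete. The reactant `C[C:6]1=[CH:7][C@H:9](C(C)(C)C)[O:3]1` is a four-membered ring of O3, C6, C7 and C9, with oxygen bonded to both C6 and C9 and a double bond between C6 and C7. C6 carries a methyl group and C7 carries a hydrogen. C9 is the stereocentre of the ring and carries a hydrogen and a tert-butyl group. The product `C[C:6](=[O:3])/[CH:7]=[CH:9]\C(C)(C)C` is an open-chain enone in which O3 is the carbonyl oxygen on C6. Its acetyl group on C7 and its tert-butyl group on C9 stand cis across the new carbon-carbon double bond, and the stereocentre of the reactant is gone. Both levels are run on one set of geometries, from B3LYP-D3(BJ)/def2-SVP; electronic energies in the gas phase are used throughout; each reaction energy is taken between the reactant and the product, each at its lowest located minimum. For this step the calculation gives a reaction energy of -21.9 kcal/mol at B3LYP-D3(BJ)/def2-SVP and of -22.6 kcal/mol at B3LYP-D3(BJ)/def2-TZVP: the reaction energy shifts by -0.7 kcal/mol. Among the 319 steps counted for this class, shifts run from -1.8 kcal/mol to -0.1 kcal/mol in eight cases of ten, with a median of -0.9 kcal/mol; among those counted, this step lies inside that span. With a further step of this class in hand, the reaction energy at B3LYP-D3(BJ)/def2-TZVP is estimated as the one at B3LYP-D3(BJ)/def2-SVP less 0.9 kcal/mol, usually to within 0.9 kcal/mol, as far as that span reaches from the median; it is the shift's spread that the margin measures: how near either level comes to the true value is another matter. On this step: -21.9 kcal/mol less 0.9 kcal/mol gives -22.8 kcal/mol; at B3LYP-D3(BJ)/def2-TZVP the calculation gives -22.6 kcal/mol; 0.2 kcal/mol apart, inside the margin.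

How often such an estimate holds was counted on some computed cases of the class; for further cases it may hold less often.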